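At the reactant end of the path, before any bond has started to change, the step stands as `CC[C:7]#[N+:3][O-:4].COC(=O)[C:6](SC)=[CH2:9]>>CC[C:7]1=[N:3][O:4][C@@:6](SC)(C(=O)OC)[CH2:9]1`. The step drawn here, read from left to right, is a 1,3-dipolar cycloaddition of a nitrile oxide to an alkene. The nitrile oxide is `CC[C:7]#[N+:3][O-:4]`. Its reacting atoms are the chain C7, N3 and O4, drawn with a triple bond between C7 and N3 and a single bond between N3 and O4. The formal charges as drawn are plus on N3 and minus on O4. C7 carries an ethyl group as its one substituent, while N3 and O4 carry none. The alkene is `COC(=O)[C:6](SC)=[CH2:9]`. Its double bond joins C6 and C9. C9 is a methylene end, with two hydrogens and no other group. C6 carries two groups: a methylthio group, bound through sulfur, and a methyl ester group, bound through its carbonyl carbon.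

Two bonds form, and each joins one molecule to the other. C7-C9 forms between the carbon bearing the ethyl group and the methylene end. O4-C6 forms between the oxygen with the formal minus charge and the carbon bearing the methylthio and ester groups. C7-N3 goes from the triple bond as drawn to a double bond, and C9-C6 drops to a single bond. N3-O4 is drawn as a single bond on both sides of the reaction, and no bond is drawn as breaking. The product is `CC[C:7]1=[N:3][O:4][C@@:6](SC)(C(=O)OC)[CH2:9]1`, and as drawn it carries no formal charge. It holds a five-membered ring, whose atoms run C7, N3, O4, C6, C9 and back to C7. The ethyl group stays on C7, and C9 is now a ring methylene between C7 and C6. C6 has four different neighbours, namely O4, C9, the sulfur and the carbonyl carbon, and it is drawn in one configuration. At the saddle point the reacting atoms C7, N3, O4, C6 and C9 form a ring of five atoms, and the ester's carbonyl group is s-trans to the reacting double bond of the alkene.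

A bond's progress is the share made of its change in Wiberg bond order from end to end of the path; the energies, electronic, in the gas phase, at B3LYP-D3(BJ)/def2-SVP, count from the complex of the two partners. 10.3 kcal/mol up to the saddle point, -33.0 kcal/mol from end to end of the path. The saddle point has C7-C9 at 2.13 Å (bond order 0.33) and O4-C6 at 2.59 Å (bond order 0.13). The 1,461 steps of its class, computed alike, have a median of 26% for how far the two forming bonds have come at the saddle point, and eight of ten lie between 21% and 31%; here it is 23% on the mean: this step lies inside that span. Halved at the median of their reaction energies, -34.6 kcal/mol, these steps show a median of 24% at the saddle points of the more downhill half and of 29% in the other half: in this class the bonds have come less far at the saddle points of the more downhill steps; this step is of the less downhill half. Over 87 classes computed alike the classes' saddle points lie at a median of 27% in the most downhill third of the classes, by their median reaction energies (-107.9 kcal/mol to -31.5 kcal/mol), of 39% in the middle third and of 51% in the third at the uphill end (-9.5 kcal/mol to +39.7 kcal/mol); this step's class, at -34.6 kcal/mol, stands in the first third; for related steps textbooks know this direction, the more downhill the earlier the saddle point, as the Hammond postulate. A next step of this step's class has 5 points to allow for around the class's median: eight of ten or more of its steps keep within that; less far the more downhill that next step is. On the same geometries the more reliable ωB97M-V/def2-TZVP gives this step a reaction energy of -42.0 kcal/mol. At ωB97M-V/def2-TZVP the median reaction energy for this step's class would be about -45 kcal/mol in place of -34.6 kcal/mol.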